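Question: what happens in the step `Cc1ccoc1C(=O)N(C[CH:4]=[CH2:5])c1c(C)cc(N2C(=O)c3ccccc3C2=O)c(C)[c:7]1>>Cc1ccoc1C(=O)N1C[CH:4][CH2:5][c:7]2c(C)c(N3C(=O)c4ccccc4C3=O)cc(C)c21`, and how high is its barrier?

C7 is the radical carbon of the aryl ring. It lies between the ring carbon that bears the amide nitrogen and a ring carbon that bears a methyl group. The same nitrogen carries the allyl group, whose methylene is joined to C4, and C5 is the terminal alkene carbon. The nitrogen also bears a carbonyl group attached to a methylfuran ring. The bond C5-C7 forms, and C5-C4 turns into a single bond. In the product C4 bears the radical centre.

In kind, the step is a six-membered ring closure by an aryl radical on an allyl group.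

The forecaster reasoned that an aryl radical should be very reactive. It concluded that the transition state should be early and that C5-C7 should be long there. The forecaster thought that the short tether would have to bend for C5 to reach C7. The forecaster expected the allyl arm to swing into a less favoured arrangement, and that should add to the barrier.

The next question is how far apart C5 and C7 stand at the transition state. The computation shows C5-C7 measuring 2.33 Å at the saddle, beside C5-C4 of length 1.34 Å at the transition state. The guess of 2.30 Å for C5-C7 turned out 0.03 Å too short. The alkene bond appears with C5-C4 at 1.32 Å at the reactant end. Next comes C5-C7 measuring 1.51 Å at the end of the path, beside C5-C4 at 1.49 Å at the end of the path.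

The source of both energies and geometries is a neural network potential named OrbMol v2. For the energies, counting starts at the path's first minimum, in gas-phase electronic energy. How high is the climb? The computation gives a barrier of 4.2 kcal/mol. The blind forecast of 7.5 kcal/mol for the barrier ended up 3.3 kcal/mol too high. The step closes with a -38.7 kcal/mol reaction energy from start to end of the path. The path was traced from one initial conformer. The potential was trained to match ωB97M-V with def2-TZVPD.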